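Exam question: trace the step `COC(=O)[C:3](C(C)=O)=[N+:9]=[N-:6].c1cc([C:1]#[CH:8])co1>>COC(=O)[C@@:3]1(C(C)=O)[N:9]=[N:6][CH:8]=[C:1]1c1ccoc1` along its path from the reactant end to the product end.

Answer. The diazo compound `COC(=O)[C:3](=[N+:9]=[N-:6])C(C)=O` is the reactant on the left. Its C3 carries a methyl ester group and an acetyl group, each attached through its carbonyl carbon, and C3 is also joined to N9, which is joined in turn to the terminal N6. As drawn, N9 bears a formal positive charge and N6 a formal negative charge. The alkyne `[CH:8]#[C:1]c1ccoc1` is the other reactant. Its C1 carries the furan ring, attached through a ring carbon, and its C8 is the terminal carbon with one hydrogen.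

As drawn, from left to right, this step is a 1,3-dipolar cycloaddition of a diazo compound to an alkyne.

The product `COC(=O)[C@@:3]1(C(C)=O)[N:9]=[N:6][CH:8]=[C:1]1c1ccoc1` holds a five-membered ring of C3, N9, N6, C8 and C1. Reading the two sides against each other, two bonds form: C3-C1 joins the carbon with the two carbonyl groups to the carbon with the furan ring, and N6-C8 joins the terminal nitrogen to the terminal carbon. C3-N9 drops to a single bond, and C1-C8, a triple bond on the left, stands as a double bond in the ring. C3 then has four neighbours: the two carbonyl carbons, N9 and C1. N9 stands between C3 and N6 on both sides and gains no new neighbour. The furan ring is drawn unchanged on both sides, and so are the ester and acetyl groups.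

Throughout, unless something else is named, barriers are counted from the complex of the two partners and given in electronic energy, in the gas phase, at B3LYP-D3(BJ)/def2-SVP. Likewise, the bond orders are of Wiberg's kind, in the IAO basis. The path runs in one stage.

The atoms to look at are C3 and C1, and N6 and C8. In the calculation, once 1% of the stretch of the path in which the bonds change lies behind, the electronic energy at B3LYP-D3(BJ)/def2-SVP in the gas phase has come to 14.2 kcal/mol above the complex of the two partners; C3-C1 measures 2.72 Å (bond order 0.04), N6-C8 measures 2.43 Å (0.07).

Where does the transition state lie? The transition state lies at 35% of the stretch of the path in which the bonds change.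

How high is it? The climb comes out as a barrier of 25.0 kcal/mol above the complex of the two partners, in electronic energy at B3LYP-D3(BJ)/def2-SVP in the gas phase, set beside a barrier of 29.8 kcal/mol above the complex of the two partners, in electronic energy at ωB97M-V/def2-TZVP//B3LYP-D3(BJ)/def2-SVP in the gas phase.

How far have the two forming bonds come there? The two forming bonds have made 31% of their change in bond order at the transition state, on average: by that measure (under 40% early, over 60% late) it is early; where it lies on the way, in per cent of the stretch, is another measure.

Then, with C3-C1 and N6-C8 in view, once 97% of the stretch of the path in which the bonds change lies behind, the electronic energy at B3LYP-D3(BJ)/def2-SVP in the gas phase has come to 19.0 kcal/mol below the complex of the two partners; C3-C1 measures 1.61 Å (bond order 0.90), N6-C8 measures 1.44 Å (1.09).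

From the point at 97% of that stretch the energy has 15.4 kcal/mol yet to fall to the minimum at the product end of the path. The step has a reaction energy of -34.4 kcal/mol between the minima at the two ends of the path, in electronic energy at B3LYP-D3(BJ)/def2-SVP in the gas phase.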